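Two bonds have to be made in `C[N:1]=[N+:7]=[N-:6].CC/[CH:9]=[CH:5]/C=O>>CC[C@H:9]1[N:1](C)[N:7]=[N:6][C@@H:5]1C=O`: N1 forms a new bond to C9 and N6 a new bond to C5, and no pair of atoms joined in the reactants comes apart. One molecule is methyl azide, a chain of three nitrogen atoms. N1 carries the methyl group and is doubly bonded to N7, which bears a formal positive charge; N7 is doubly bonded in turn to the terminal N6, which bears a formal negative charge. The other molecule is an unsaturated aldehyde with a double bond between C9 and C5. C9 carries an ethyl group and a hydrogen, and C5 carries a hydrogen and the formyl group, whose carbonyl carbon stands directly on C5. The ethyl and formyl groups lie on opposite sides of that double bond as drawn. As the two new bonds form, N1-N7 drops to a single bond and C9-C5 drops to a single bond. The new ring has five atoms, N1, N7, N6, C5 and C9, and N7 and N6 now carry no formal charge. A card (the numbers of one class's reactions, counted together) of this reaction's class rests on 48 reactions that we have computed ourselves; each is, as drawn, a 1,3-dipolar cycloaddition of an azide to an alkene; they all pair an azide with an (E)-1,2-disubstituted alkene. All energies here are electronic, at ωB97M-V/def2-TZVP//B3LYP-D3(BJ)/def2-SVP in the gas phase, and a barrier is measured from the separated molecules. Half of the card's barriers lie under 16.8 kcal/mol, half over it; the middle eight tenths reach from 12.6 kcal/mol to 20.8 kcal/mol. The card's test on itself: each member is left out in turn and given the median of the others; the mean absolute error is 2.6 kcal/mol, and 46% of the estimates lie within two kcal/mol. Left out in its turn, this reaction is given 16.8 kcal/mol. 16.1 kcal/mol is the barrier from this reaction's own calculation. Of the card's barriers eight in ten fill a range, and this one lies inside it. The estimate missed by 0.7 kcal/mol, too high; that is smaller than the card's mean error of 2.6 kcal/mol. At the saddle point, for N1-C9 eight of ten of the card's reactions have 2.03 Å to 2.16 Å, the card estimates 2.09 Å, and the calculation gives 2.01 Å; for N6-C5 eight of ten of the card's reactions have 2.05 Å to 2.26 Å, the card estimates 2.14 Å, and the calculation gives 2.31 Å. Of the two forming bonds, estimate and calculation have the same one as the longer: N6-C5.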